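Two methyl groups, a hydroxyl group and an imine nitrogen sit on or next to the reacting atoms of this step, `[H]/N=[C:7](\C)[O:1]/[C:4](C)=[CH:8]/O>>[H]/N=[C:7](\C)[C@@H:8](O)[C:4](C)=[O:1]`. The bonds that change in this step: a carbon-carbon bond forms, a carbon-oxygen bond breaks, a carbon-oxygen single bond becomes a double bond and a carbon-carbon double bond becomes a single bond; the members of its class, steps that start from one molecule, drawn from a public data set and recomputed here, share this pattern. The sorting looks at the changing bonds and at which of them share an atom, at nothing beyond in the molecule; the members hold up to 10 non-hydrogen atoms.

What is the reactant? It is one open chain with oxygen O1 in its middle. C7 bears a methyl group and a double bond to a nitrogen that carries one hydrogen, and its third bond runs to O1. O1 links C7 to C4, which bears the second methyl group and a double bond to C8. C8 carries one hydrogen and the hydroxyl group: this end of the chain is an enol, and O1 is its ether oxygen.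

Which bonds change, and between which atoms? C7-O1 breaks and C7-C8 forms: the imine carbon passes from O1 to C8 within the one molecule. C4-O1 rises to a double bond and C4-C8 drops to a single bond. At the saddle point, C7, O1, C4 and C8 form a ring of four atoms.

What is new in the product? It is a ketone, with O1 as the carbonyl oxygen on C4. C8 is now a drawn stereocentre, bearing its hydrogen, its hydroxyl group, C4 and C7.

Barriers from the minimum at the reactant end of the path, in electronic energy, in the gas phase, on geometries optimised at B3LYP-D3(BJ)/def2-SVP. This step's barrier reads 63.4 kcal/mol at B3LYP-D3(BJ)/def2-SVP and 63.0 kcal/mol at ωB97M-V/def2-TZVP, a move by -0.4 kcal/mol. For that change the class's median is +1.4 kcal/mol over 82 steps computed alike; eight of ten lie between -0.2 kcal/mol and +2.8 kcal/mol; this step lies under the lower end of that span. Here the allowance outweighs the class's median move, +1.4 kcal/mol; take the barrier at B3LYP-D3(BJ)/def2-SVP of a next step computed alike and add the median of its class; the barrier at ωB97M-V/def2-TZVP should lie within 1.6 kcal/mol of that: of the steps counted, eight of ten or more bear that out. With nothing added this step's barriers at B3LYP-D3(BJ)/def2-SVP and at ωB97M-V/def2-TZVP lie 0.4 kcal/mol apart; with the median added the sum reads 64.8 kcal/mol and misses by 1.8 kcal/mol: outside the allowance; on this step the median added makes the miss larger, not smaller. This step is one of the 82 steps counted.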